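The bonds to be made and broken are named by the atom labels of the reaction `Fc1c(F)c(F)c(-c2cc[n:6]cc2)c(F)c1F.C[C:3](=[O:2])[O:1][OH:4]>>Fc1c(F)c(F)c(-c2cc[n+:6]([O-:4])cc2)c(F)c1F.C[C:3]([OH:2])=[O:1]`. The step drawn here, read from left to right, is an oxidation of a pyridine at nitrogen to its N-oxide by a peracid. N6-O4 and H4-O2 are the two bonds that form, and O4-H4 and O4-O1 are the two that break. The nitrogen partner is a pyridine ring of six atoms, with a pentafluorophenyl group on the ring carbon opposite N6. That group is a benzene ring with a fluorine on each of its five free carbons. N6 has two ring carbons as its neighbours, each carrying a hydrogen, and it bears no substituent of its own. The oxidant is peracetic acid. Its carbon C3 carries a methyl group, a double bond to O2 and a single bond to O1. O1 links C3 to O4, and O4 bears H4. O4 leaves O1 and passes to N6, while H4 leaves O4 and passes to O2. At C3, the C3-O2 bond drops to a single bond and the O1-C3 bond rises to a double bond. In the N-oxide, N6 has three bonded neighbours, its two ring carbons and O4, and it carries a formal positive charge. O4 is bonded to N6 alone and carries a formal negative charge. The other product is acetic acid, in which O2 bears the former H4 and O1 is the carbonyl oxygen. The barriers told here are electronic energies, all at B3LYP-D3(BJ)/def2-SVP; nothing was optimised in a solvent model: the gas-phase geometries are kept, and the energy in such a model is computed on them as they are; as its zero a barrier has the separated molecules. This step's barrier stands at 13.5 kcal/mol in the gas phase and at 10.8 kcal/mol in a conductor-like polarizable continuum model of toluene: a change of -2.7 kcal/mol. Across the 57 steps counted in this class, the median of the shifts is -2.4 kcal/mol, and -2.8 kcal/mol to -1.7 kcal/mol is the span of eight in ten; this step is one of the counted; it lies within that span. With a further step of the class in view, take 2.4 kcal/mol off the value in the gas phase, and the result estimates that step's barrier in the conductor-like model of toluene; the margin on that is 0.7 kcal/mol (so far does the span reach from its median); such a margin leaves the continuum model's own error aside. Taking this step as the case, 13.5 kcal/mol less 2.4 kcal/mol is 11.1 kcal/mol; in the conductor-like model of toluene the calculation finds 10.8 kcal/mol; the two lie 0.3 kcal/mol apart, inside the margin; without the 2.4 kcal/mol of the rule the gap is 2.7 kcal/mol.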